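Begin with the bonds that form and break in this step: `O=C1CC[C@H]2C[C@@H]1CC[C:3]2=[O:5].[RuH:6]<-1<-2<-3<-4<-5<-6([N](CC[NH2:4]1)S(=O)(c1ccc(cc1)C)=O)<-[cH]1[c]2(C)[cH]3[c]4(C)[cH]6[c]15C>>O=C1CC[C@H]2C[C@@H]1CC[C@H:3]2[OH:5].[Ru:6]1<-2<-3<-4<-5<-6(<-[cH]7[c]2([cH]3[c]6(C)[cH]4[c]57C)C)[NH:4]CC[N]1S(=O)(c1ccc(cc1)C)=O`. As drawn, C3-H6 and O5-H4 form while Ru6-H6 and N4-H4 break. The step is the reduction of a carbonyl group by a ruthenium hydride and the amine bound beside it. The carbonyl to watch is C3-O5, and it belongs to a bridged bicyclic diketone in which each ring carries a ketone; the ketone away from C3 stays as drawn. The source of both energies and geometries is a neural network potential named OrbMol v2. What sits on the metal? At the start Ru6 bears mesitylene and a tosylated ethylenediamine. Look at that diamine: both its nitrogens are bonded to Ru6, the tosyl group sits on the far nitrogen, and N4 carries H4. The arene holds the metal side-on, and H6 sits on Ru6.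

Now, what does the drawing leave open? Do the partners part company? The two molecules make up a single complex at the start and at the end. Does the path halt on the way? The path runs through to the alcohol, and it is less sure that no ion pair, with the hydride alone moved, lies on the way behind a saddle point of its own. Can you read the two ends by their bond lengths? No bond lengths are given for the start and the end, as too few were checked.

Where does H6 stand at the saddle point? C3-H6 reads 1.23 Å at the top of the barrier, and Ru6-H6 is 1.87 Å at the top of the barrier. And H4? O5-H4 measures 1.31 Å at the top of the barrier, and N4-H4 comes to 1.18 Å at the top of the barrier. At the saddle point the hydride lies nearer to carbon than to the metal but still bridges both, and the proton is on the move. What about the atoms those hydrogens leave and reach? O5-C3 is 1.33 Å at the top of the barrier, and at the top of the barrier Ru6-N4 comes to 2.09 Å. How do the two hydrogens line up between their partners? The angle Ru6-H6-C3 is 149° at the top of the barrier, and the angle N4-H4-O5 is 164° at the top of the barrier. In the final form, C3 carries a hydroxyl group, and Ru6 keeps the arene and both nitrogens.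

What does the climb cost you? OrbMol v2 was fitted to ωB97M-V/def2-TZVPD; a small network taught at that level on similar steps corrected the electronic energies. Electronic energies hold no zero-point energy, and a hydrogen moves in this step. Values are gas-phase electronic energy, counted from the starting minimum. You face a 12.2 kcal/mol barrier. One arrangement and conformer of the partners was followed, and a lower one may exist. And where do you land? The step ends 1.4 kcal/mol below its start. From there, the alcohol complex faces a return barrier of 13.6 kcal/mol. The earlier and later steps of the cycle were left out.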